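At first sight the forecaster thought of the carbon, sulfur and oxygen atoms of one molecule as a chain whose two ends could reach across the carbon-carbon double bond of the other. The step as drawn is `CC(C)/[CH:1]=[S+:5]/[O-:4].C/[CH:9]=[CH:8]/C(F)(F)F>>CC(C)[C@H:1]1[S:5][O:4][C@@H:9](C)[C@@H:8]1C(F)(F)F`. As drawn, from left to right, this step is a 1,3-dipolar cycloaddition of a sulfine (a thiocarbonyl oxide) to an alkene. Partner A is `CC(C)/[CH:1]=[S+:5]/[O-:4]`, which bears C1, O4 and S5, and partner B is `C/[CH:9]=[CH:8]/C(F)(F)F`, which bears C8 and C9.

In partner A, S5 stands between C1 and O4, with a formal positive charge on S5 and a formal negative charge on O4. C1 bears the isopropyl group. C8 and C9 are the two alkene carbons of partner B: C8 bears the trifluoromethyl group and C9 the methyl group. Two bonds form, C1-C8 and O4-C9, and a five-membered ring closes through C1, S5, O4, C9 and C8. C1-S5 and C8-C9 each drop to a single bond.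

The forecaster reasoned that the trifluoromethyl group would leave the alkene short of electrons, with partner A as the electron-rich side. It reasoned that C1 should be the more nucleophilic end of partner A because the isopropyl group should add electron density there, but this premise is probably mistaken, as in a sulfine the more nucleophilic end is usually the oxygen. The forecaster expected a nucleophile to prefer C9 because attack there would put negative charge on C8 next to the trifluoromethyl group. The forecaster judged that neither new bond would have an overwhelming electronic advantage. It reasoned that the supposedly strong carbon end would meet the less favoured alkene carbon, while the supposedly weaker oxygen end would meet the favoured one. It expected C1-C8 to be slightly longer than O4-C9 because a carbon-carbon bond should be the longer kind. The forecaster judged both partners to be of limited reactivity, and it guessed a barrier from that judgement. The forecaster reasoned that cyclic delocalization and a moderate release of energy should put the transition state at the centre of the path.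

The calculation locates a saddle point with a single imaginary frequency of 392i cm-1. The path runs in one stage. How far apart do the reacting atoms stand at that point? The carbon-carbon bond in the making has a C1-C8 distance of 2.28 Å at the transition state. The forecast of 2.28 Å for C1-C8 came out exactly right, which counts as a hit. Across the other side of the ring, the optimised structure has an O4-C9 distance of 2.12 Å, and the forecast of 2.12 Å for O4-C9 came out exactly right, which counts as a hit. The path ends with a C1-C8 distance of 1.55 Å at the product end of the path and an O4-C9 distance of 1.43 Å.

How far have the bonds come at the saddle point? The charges are IAO charges and the bond orders are of Wiberg's kind, in the IAO basis, at B3LYP-D3(BJ)/def2-SVP. The two new bonds carry a C1-C8 bond order of 0.35 at the transition state and an O4-C9 bond order of 0.33. Among the bonds of the old framework, the structure has a C1-S5 bond order of 1.34, a C8-C9 bond order of 1.48 and an S5-O4 bond order of 1.13. C1-C8 stands at 36% of its change in bond order, and O4-C9 stands at 34% of its change in bond order. The two forming bonds have made 35% of their change in bond order on average. As for the look of the transition state, the blind forecast that the transition state would be central does not hold: the transition state is early. At the transition state, C1-C8 and O4-C9 are about equally far along.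

What passes between the two molecules at this point? In the calculation, partner A has taken up 0.03 e of charge at the transition state, and partner B has given up 0.03 e of charge at the transition state. For the frontier orbitals of the separate partners, the gap from the HOMO of partner A to the LUMO of partner B at B3LYP-D3(BJ)/def2-SVP, 6.1 eV, and the gap from the HOMO of partner B to the LUMO of partner A at B3LYP-D3(BJ)/def2-SVP, 5.9 eV, are about the same.

That leaves the energies of the step. Unless something else is named, an energy here is an electronic energy at M06-2X/def2-TZVP on geometries from B3LYP-D3(BJ)/def2-SVP in the gas phase, and a barrier is counted from the separated molecules. What does it cost to bring each partner into its shape at the saddle point? The electronic distortion energy of partner A at B3LYP-D3(BJ)/def2-SVP in the gas phase, 13.7 kcal/mol, is larger than that of partner B, 10.6 kcal/mol. The 13.7 kcal/mol of electronic energy to distort partner A, the 10.6 kcal/mol of electronic energy to distort partner B and the electronic interaction energy of -18.5 kcal/mol between them add up to the barrier of 5.8 kcal/mol in electronic energy above the separated molecules at B3LYP-D3(BJ)/def2-SVP in the gas phase. Across the whole step, the calculation has a -39.3 kcal/mol reaction energy in electronic energy between the separate, relaxed molecules of the two sides at M06-2X/def2-TZVP//B3LYP-D3(BJ)/def2-SVP in the gas phase. How high is the climb to the saddle point? The answer is a barrier of 17.7 kcal/mol in electronic energy above the separated molecules at M06-2X/def2-TZVP//B3LYP-D3(BJ)/def2-SVP in the gas phase. The blind forecast of 18.0 kcal/mol for the barrier in electronic energy above the separated molecules at M06-2X/def2-TZVP//B3LYP-D3(BJ)/def2-SVP in the gas phase came out 0.3 kcal/mol too high, which counts as a hit.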